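The question is how high the barrier is for the ring closure of `[CH2:5]=[CH:2]/[CH:1]=[CH:3]/COC[C:8](=[CH2:9])Cl` to `Cl[C@]12CCC=C[C@H]1COC2`, and what its transition state looks like. The forecaster pictured an intramolecular cycloaddition in which a terminal diene would close onto a chlorine-bearing double bond held nearby by an ether tether.

The drawn structures name the atoms. The diene runs C5, C2, C1, C3, with C5 as its bare methylene end. C3 is joined through a carbon, the oxygen and another carbon to C8, which carries the chlorine and is double-bonded to the methylene carbon C9. Two bonds form, C5-C9 and C3-C8. C2-C1 rises to a double bond, and each of C5-C2, C1-C3 and C9-C8 drops to a single bond. In the product a five-membered ring containing the oxygen is fused to a six-membered carbocycle. The transition state in question has the cis shape.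

The forecaster judged the chlorine on C8 to be far from a strong activating group. That should push the barrier up, but the tether should spare the reaction much of the entropic and orientational cost that an intermolecular version would pay. The forecaster expected the two forming bonds to be unequal. It reasoned that the short link would pull C3-C8 together. It thought that C8 would be the harder terminus to reach, bearing both chlorine and tether, while C5 and C9 would approach freely as bare methylene ends. It expected C3-C8 to be slightly shorter and C5-C9 a bit longer nonetheless. The transition state was expected to be central on the path.

Barriers are counted from the reactant at its lowest located minimum; unless something else is named they are given in electronic energy with zero-point energy, in the gas phase, at ωB97M-V/def2-TZVP//B3LYP-D3(BJ)/def2-SVP. For this ring closure the calculation gives a barrier of 26.0 kcal/mol in electronic energy with zero-point energy above the reactant at its lowest located minimum at ωB97M-V/def2-TZVP//B3LYP-D3(BJ)/def2-SVP in the gas phase. The blind forecast of 27.0 kcal/mol for the barrier in electronic energy with zero-point energy above the reactant at its lowest located minimum at ωB97M-V/def2-TZVP//B3LYP-D3(BJ)/def2-SVP in the gas phase came out 1.0 kcal/mol too high, which counts as a hit. The step as a whole comes with a reaction energy of -37.3 kcal/mol in electronic energy with zero-point energy between the separate, relaxed molecules of the two sides at ωB97M-V/def2-TZVP//B3LYP-D3(BJ)/def2-SVP in the gas phase. The path runs in one stage.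

The new bonds come next. The optimised saddle point has C5-C9 measuring 2.17 Å at the transition state. The forecast of 2.32 Å for C5-C9 came out 0.15 Å too long, which counts as a hit. The tethered bond appears as C3-C8 measuring 2.34 Å. The forecast of 2.20 Å for C3-C8 came out 0.14 Å too short, which counts as a hit. But the guess that C3-C8 would be the shorter of the two forming bonds does not hold: at the saddle point it is the longer. The finished ring has C5-C9 measuring 1.53 Å at the product end of the path and C3-C8 measuring 1.54 Å.

Bond orders are Wiberg bond orders in the IAO basis and charges are IAO charges, at B3LYP-D3(BJ)/def2-SVP. The saddle point carries C5-C9 with a bond order of 0.41 at the transition state and C3-C8 with a bond order of 0.28. Among the remaining bonds of the diene and the chlorine-bearing unit, it has C5-C2 with a bond order of 1.48, C1-C3 with a bond order of 1.52 and C9-C8 with a bond order of 1.50. This structure also has C2-C1 with a bond order of 1.37.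

The charges on the four carbons of the new bonds can be read in pairs. On the methylene carbons the reactant has -0.28 e on C5 at the reactant end of the path and -0.30 e on C9, and the saddle point has -0.24 e on C5 at the transition state and -0.27 e on C9. On the other two carbons the reactant has -0.14 e on C3 at the reactant end of the path and 0.00 e on C8, and the saddle point has -0.14 e on C3 at the transition state and -0.02 e on C8.

How far have the new bonds come? C5-C9 stands at 40% of its change in bond order, and C3-C8 stands at 29% of its change in bond order. The two forming bonds have made 35% of their change in bond order on average. The blind forecast that the transition state would be central does not hold: the saddle point is early.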